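Bonds to sort out in `F[C:3]F.FC(F)(F)[C:5]1=[CH:6]CCCC1>>FC(F)(F)[C@:5]12CCCC[C@H:6]1[C:3]2(F)F`: C3-C5 and C3-C6 have to be made, and C5-C6 drops to a single bond.

As drawn, from left to right, this step is an addition of a singlet carbene to an alkene (cyclopropanation).

Left side, two molecules. `F[C:3]F` is difluorocarbene: C3 is its one carbon, it carries two fluorines, and the drawing gives it two bonds in all and no formal charge. `FC(F)(F)[C:5]1=[CH:6]CCCC1` is a six-membered carbocycle with one ring double bond, between C5 and C6. The trifluoromethyl group stands on C5, and C6 carries one hydrogen, so the two alkene ends are drawn differently.

Right side, one molecule: `FC(F)(F)[C@:5]12CCCC[C@H:6]1[C:3]2(F)F`. C3 now bridges C5 and C6, and a three-membered ring of C3, C5 and C6 closes. That ring shares the C5-C6 edge with the six-membered ring, which makes the product a fused bicycle. C3 has four single bonds on this side, two of them the new ones. No bond breaks outright in the drawing; the change at C5-C6 is the loss of its double-bond status. C5 and C6 are the ring-fusion carbons, and the product drawing gives each a defined configuration, a mark the alkene drawing lacks at those atoms.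

Geometries, harmonic frequencies and energies are all computed at B3LYP-D3(BJ)/def2-SVP in the gas phase; in this class two molecules become one; a reaction energy here is the product side's energy less the reactant side's, taken between the separate, relaxed molecules of the two sides. The electronic reaction energy of this step, -52.6 kcal/mol, becomes -48.4 kcal/mol with zero-point energy: the correction amounts to +4.2 kcal/mol. The correction is a change in zero-point energy, the energy that every vibration keeps even at absolute zero: two molecules end as one, so free motion has turned into further vibrations, and the product side holds more zero-point energy. For the 22,029 computed steps of whatever class in which two molecules become one, the largest with 28 non-hydrogen atoms, the median of the corrections is +4.5 kcal/mol and four in five fall between +3.4 kcal/mol and +5.6 kcal/mol; where no class is known, add 4.5 kcal/mol to the electronic reaction energy and keep a margin of 1.1 kcal/mol. That count is mostly of cycloadditions, though, and a whole class of any kind can lie outside its margin. Among 134 counted steps of this class the median correction is +4.0 kcal/mol; +3.6 kcal/mol to +4.3 kcal/mol holds four in five; this step lies inside that range. The finer rule puts the reaction energy with zero-point energy of a further step of the class at its electronic reaction energy plus 4.0 kcal/mol, margin 0.4 kcal/mol (how far that range reaches from its median); the margins told here describe the correction's spread, not the reaction energy's accuracy. For this step the coarser estimate is -48.1 kcal/mol, the computed value -48.4 kcal/mol: 0.3 kcal/mol away, inside the coarser rule's margin of 1.1 kcal/mol. By the class's median, -52.6 kcal/mol plus 4.0 kcal/mol, the estimate for this step is -48.6 kcal/mol: a gap of 0.2 kcal/mol to the computed -48.4 kcal/mol, inside the class's margin of 0.4 kcal/mol; here the class's rule comes nearer.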